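The groups at the reacting atoms, as drawn: `[BH3-:6][NH3+:8].c1cc([C:3](C2CC2)=[O:7])co1>>[BH2:6][NH2:8].c1cc([C@@H:3](C2CC2)[OH:7])co1`. The step drawn here, read from left to right, is a transfer of two hydrogens from an amine borane to a carbonyl group. On the left, B6 and N8 are bonded to each other and each bears three hydrogens, with H6 among those on B6 and H8 among those on N8. B6 carries the formal minus charge, N8 the formal plus. In the ketone, C3 is the carbonyl carbon, double-bonded to O7 and flanked by two ring substituents. One substituent is a cyclopropyl group, a ring of three carbons. The other is a furan ring of five atoms, four carbons and one oxygen, attached through a ring carbon that has no bond to the ring oxygen. Now the changes. B6-H6 breaks and H6-C3 forms. H8-N8 breaks and H8-O7 forms. C3-O7 drops to a single bond. New in the alcohol: C3 bears the former H6 and a hydroxyl group, and is a stereocentre as drawn. New in the boron partner: B6 and N8 bear two hydrogens each, and the formal charges are gone. The two barriers are taken from the separated molecules; one level serves throughout, B3LYP-D3(BJ)/def2-SVP in the gas phase, for geometries and harmonic frequencies too; in this class two molecules meet at the saddle point. Zero-point energy is what a molecule's vibrations keep at absolute zero; a barrier takes in its change from starting point to saddle point. This step's barrier goes from 4.8 kcal/mol in electronic energy to 3.2 kcal/mol with zero-point energy: by -1.6 kcal/mol. 39 steps of the class are counted: their median correction is -1.1 kcal/mol, and four of five run from -1.5 kcal/mol to -0.5 kcal/mol; this step's correction lies under that range. With 1.1 kcal/mol taken off, the electronic barrier met the barrier with zero-point energy within 0.6 kcal/mol in at least four of five counted steps; the same serves for a further step of the class. Applied here the rule yields 3.7 kcal/mol, the calculation 3.2 kcal/mol; that leaves 0.5 kcal/mol, which is inside the margin; the margin is the greater distance from the median to an end of the range, so a step past the end nearer the median may still fall inside it.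

How often such an estimate holds was counted on some computed cases of the class; for further cases it may hold less often.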